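I start at the reactant end of the path, where every bond stands as drawn on the left. Here is the whole change: `C[C:8]([CH3:2])=[C:4](C)[CH-:9][N+:10]#[C:6]c1ccco1>>C[C:8](=[CH2:2])/[C:4](C)=[CH:9]\[N:10]=[CH:6]\c1ccco1`. As drawn, from left to right, this step is a [1,6] shift of hydrogen from a methyl group, cis to the dipole on the far carbon of the vinyl group, to the nitrile carbon of a C-vinyl nitrile ylide, giving a 2-azatriene.

I read the left side atom by atom, from the methyl end. C2 is a methyl carbon, and it holds H2. C2 sits on C8, which also carries a plain methyl group. C8 is double-bonded to C4. C4 carries a further methyl group and C9. C9 has the formal minus charge. N10 has the formal plus charge and a triple bond to C6. C6 carries the ring. That ring has five atoms, one of them oxygen. So I have a chain of six heavy atoms: C2, C8, C4, C9, N10, C6. H2 starts on one end of it and is drawn on the other end.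

Now the right side, bond by bond. By bond order is meant the Wiberg bond order in the IAO basis. H2-C2 breaks. H2-C6 forms. C2-C8 rises to a double bond. C8-C4 drops to a single bond. C4-C9 rises to a double bond. The formal charges on C9 and N10 are gone, and N10 and C6 share a double bond. C2 is now a methylene carbon.

I want energies next. The setting, unless another is named: electronic energy, B3LYP-D3(BJ)/def2-SVP, the gas phase, with a barrier measured from the minimum at the reactant end of the path. I fix my eyes on H2, with C6 on one side and C2 on the other. 3% into the stretch of the path in which the bonds change, the electronic energy at B3LYP-D3(BJ)/def2-SVP in the gas phase stands at 4.4 kcal/mol above the minimum at the reactant end of the path; H2-C6 is 2.08 Å long (bond order 0.05), H2-C2 is 1.12 Å long (0.89).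

Where does the transition state lie? The transition state lies at 59% of the stretch of the path in which the bonds change. How high is it? The calculation gives a 9.3 kcal/mol barrier at B3LYP-D3(BJ)/def2-SVP in the gas phase, in electronic energy, above the minimum at the reactant end of the path. Beside it stands a 13.4 kcal/mol barrier at ωB97M-V/def2-TZVP//B3LYP-D3(BJ)/def2-SVP in the gas phase, in electronic energy, above the minimum at the reactant end of the path. How much of their bond order have H2-C6 and H2-C2 changed there? The two forming and breaking bonds have made 41% of their change in bond order at the transition state, on average: by that measure (under 40% early, over 60% late) it is central; where it lies on the way, in per cent of the stretch, is another measure. The path runs in one stage.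

Back to H2, C6 and C2. 96% into the stretch of the path in which the bonds change, the electronic energy at B3LYP-D3(BJ)/def2-SVP in the gas phase stands at 5.9 kcal/mol below the minimum at the reactant end of the path; H2-C6 is 1.10 Å long (bond order 0.86), H2-C2 is 1.98 Å long (0.05). At 96% of that stretch the path is not yet at its end: the energy there lies 14.1 kcal/mol above the minimum at the product end of the path. The step carries a -20.0 kcal/mol reaction energy at B3LYP-D3(BJ)/def2-SVP in the gas phase, in electronic energy, between the minima at the two ends of the path.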